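What happens, bond by bond, in `CO[C:1](=[CH2:3])[O:4][CH2:2]/[CH:7]=[CH:6]/OC(F)(F)F>>CO[C:1]([CH2:3][C@H:6](OC(F)(F)F)[CH:7]=[CH2:2])=[O:4]`?

As drawn, from left to right, this step is a Claisen-type [3,3]-sigmatropic rearrangement of an allyl vinyl or allyl aryl ether, sulfide or amine.

Let us take it slowly. One bond has to be made, C3-C6, and one has to be broken, O4-C2. Look at the reactant `[CH2:3]=[C:1](OC)[O:4][CH2:2]/[CH:7]=[CH:6]/OC(F)(F)F`, an open chain. Its C1 carries a methoxy group and O4, and it is double-bonded to the methylene carbon C3. O4 is joined to the methylene carbon C2, and C2 is joined to C7. C7 and C6 are the two carbons of a trans double bond, and C6 bears a hydrogen and the trifluoromethoxy group. At the saddle point the reacting atoms form a ring of six atoms, in a chair. On one side, C1-O4 rises to a double bond and C3-C1 drops to a single bond. On the other, C2-C7 rises to a double bond and C7-C6 drops to a single bond. The product `[CH2:2]=[CH:7][C@H:6]([CH2:3][C:1](=[O:4])OC)OC(F)(F)F` is a methyl ester with O4 as its carbonyl oxygen. C3 is now a methylene carbon joined to C6, and C6 is a stereocentre with four different partners: hydrogen, the trifluoromethoxy group, C3 and C7. C7 and C2 make up a terminal vinyl group.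

The zero of every barrier is the reactant at its lowest located minimum; the barriers told here are electronic energies, all at B3LYP-D3(BJ)/def2-SVP; nothing was optimised in a solvent model: the gas-phase geometries are kept, and the energy in such a model is computed on them as they are. The barrier of this step is 20.9 kcal/mol in the gas phase, 20.1 kcal/mol in a conductor-like polarizable continuum model of acetonitrile: a change of -0.8 kcal/mol. Taking the 2,229 counted steps of the class together, this change of medium moves the barrier by -1.2 kcal/mol in the median; -2.1 kcal/mol to -0.2 kcal/mol covers eight of ten steps; this step, itself counted, lies within that span. Where a further step of this class comes in, the barrier in the conductor-like model of acetonitrile is estimated as the one in the gas phase less 1.2 kcal/mol, plus or minus 1.0 kcal/mol, the span's greatest distance from the median; the margin tells how well the one medium's barrier can stand in for the other's, nothing on the continuum model's accuracy; the margin of this class is larger than half of its median shift (1.0 kcal/mol against 1.2 kcal/mol): in eight of ten counted steps the barrier shifts the same way, by -2.1 kcal/mol at one end and -0.2 kcal/mol at the other. This step's barrier by the rule is 20.9 kcal/mol less 1.2 kcal/mol, which is 19.7 kcal/mol; in the conductor-like model of acetonitrile the calculation finds 20.1 kcal/mol, so that 0.4 kcal/mol lies between the two, inside the margin; without the 1.2 kcal/mol of the rule the gap is 0.8 kcal/mol.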